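`C/[N:9]=[N+:8](\C)[N-:1]C.FC(F)[C:3]#[CH:2]`

Start with what you can read off the drawing. In the chain of three nitrogens, each nitrogen carries a methyl group: N9 stands at one end, N8 in the middle with the positive formal charge, and N1 at the other end with the negative formal charge. Now turn to the alkyne. C2 carries a hydrogen, and C3 carries the difluoromethyl group. Here is the whole step:

`C/[N:9]=[N+:8](\C)[N-:1]C.FC(F)[C:3]#[CH:2]>>C[N:9]1[N:8](C)[N:1](C)[C:3](C(F)F)=[CH:2]1`

What has to change? Two bonds form, N9-C2 and N1-C3. C2-C3, a triple bond in the alkyne, is a double bond in the product. N9-N8 drops to a single bond. The product is a ring of five atoms: N9, N8, N1, C3 and C2.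

As drawn, from left to right, this step is a 1,3-dipolar cycloaddition of an azimine to an alkyne.

The saddle point of this step, where the reacting atoms form a ring of five atoms, was optimised at B3LYP-D3(BJ)/def2-SVP, and so were the minima on both sides. Every other level you meet today is a single point on those geometries. So what do you want to know? How high is the barrier at each level? What is the reaction energy at each? And how far does each level stand from the geometry's own?

One convention comes before any number: energies are given in electronic energy at B3LYP-D3(BJ)/def2-SVP in the gas phase, unless something else is named, and a barrier is counted from the separated molecules. What, then, does the geometry's own level say? The calculation gives a 15.9 kcal/mol barrier in electronic energy above the separated molecules at B3LYP-D3(BJ)/def2-SVP in the gas phase. Now keep the geometries and change the level. The first single point gives a 22.7 kcal/mol barrier in electronic energy above the separated molecules at B3LYP/6-31G(d)//B3LYP-D3(BJ)/def2-SVP in the gas phase. Next in line comes a 17.7 kcal/mol barrier in electronic energy above the separated molecules at M06-2X/6-31G(d)//B3LYP-D3(BJ)/def2-SVP in the gas phase. The third single point yields a 20.9 kcal/mol barrier in electronic energy above the separated molecules at ωB97X-D/6-311+G(d,p)//B3LYP-D3(BJ)/def2-SVP in the gas phase. The fourth yields a 21.1 kcal/mol barrier in electronic energy above the separated molecules at ωB97M-V/def2-TZVP//B3LYP-D3(BJ)/def2-SVP in the gas phase.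

Now the two ends of the step. What energy separates them? The geometry's own level gives a reaction energy of -59.8 kcal/mol in electronic energy between the separate, relaxed molecules of the two sides at B3LYP-D3(BJ)/def2-SVP in the gas phase. Take the single points in the same order, and you find a reaction energy of -52.0 kcal/mol in electronic energy between the separate, relaxed molecules of the two sides at B3LYP/6-31G(d)//B3LYP-D3(BJ)/def2-SVP in the gas phase. Then comes a reaction energy of -63.3 kcal/mol in electronic energy between the separate, relaxed molecules of the two sides at M06-2X/6-31G(d)//B3LYP-D3(BJ)/def2-SVP in the gas phase. The third entry is a reaction energy of -58.7 kcal/mol in electronic energy between the separate, relaxed molecules of the two sides at ωB97X-D/6-311+G(d,p)//B3LYP-D3(BJ)/def2-SVP in the gas phase. The fourth is a reaction energy of -58.4 kcal/mol in electronic energy between the separate, relaxed molecules of the two sides at ωB97M-V/def2-TZVP//B3LYP-D3(BJ)/def2-SVP in the gas phase.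

Back to the barrier, and to your last question: how far apart are these levels for this one saddle point? In the same order, set against B3LYP-D3(BJ)/def2-SVP, B3LYP/6-31G(d)//B3LYP-D3(BJ)/def2-SVP raises the barrier, counted from the separated molecules, by 6.8 kcal/mol, both in electronic energy in the gas phase. Next, set against B3LYP-D3(BJ)/def2-SVP, M06-2X/6-31G(d)//B3LYP-D3(BJ)/def2-SVP raises the barrier, counted from the separated molecules, by 1.8 kcal/mol, both in electronic energy in the gas phase. Then, set against B3LYP-D3(BJ)/def2-SVP, ωB97X-D/6-311+G(d,p)//B3LYP-D3(BJ)/def2-SVP raises the barrier, counted from the separated molecules, by 5.0 kcal/mol, both in electronic energy in the gas phase. Finally, set against B3LYP-D3(BJ)/def2-SVP, ωB97M-V/def2-TZVP//B3LYP-D3(BJ)/def2-SVP raises the barrier, counted from the separated molecules, by 5.2 kcal/mol, both in electronic energy in the gas phase.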